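The forecaster's first thought on seeing the structures would be to look for a diene and a dienophile inside the one long chain. The step as drawn is `FC(F)[C:6](CCCC/[CH:1]=[CH:3]/[CH:8]=[CH2:4])=[CH2:5]>>FC(F)[C@@:6]12CCCC[C@H:1]1[CH:3]=[CH:8][CH2:4][CH2:5]2`. The step drawn here, read from left to right, is an intramolecular Diels-Alder reaction. One end of the chain is the diene, running C1, C3, C8, C4, with a methylene group at C4. The other reacting unit is the alkene C5-C6, where C5 is a methylene end and C6 carries the difluoromethyl group. Four methylene groups link C6 back to C1. Two bonds form, C4-C5 and C1-C6. In the drawn product C8-C3 rises to a double bond, while C4-C8, C3-C1 and C5-C6 each drop to a single bond. The product has two six-membered rings that share one bond.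

The forecaster reasoned that C1 and C6 both carry the tether and that C6 would end up quaternary. The forecaster concluded that C1-C6 should be the less developed of the two new bonds, with a long distance at the saddle point. The forecaster thought that two unsubstituted methylene ends should bond more readily, and it expected C4-C5 to be considerably the shorter. For the height of the barrier, the forecaster judged that the difluoromethyl group would give the alkene only a slight pull and that the diene would get no help from a donor. The forecaster argued that the trans ring fusion would stretch the tether and that the quaternary centre at C6 would add to the barrier. The forecaster concluded that the barrier should lie near the upper end of the range for unactivated ring closures of this class. The forecaster pictured a central transition state in which both bonds would be partly formed and the diene would have flattened.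

Now the optimised saddle point itself, and the route that reaches it: the path runs in one stage. For the bond between the two methylene ends, the optimised structure has a C4-C5 distance of 2.19 Å at the transition state. The forecast of 2.15 Å for C4-C5 came out 0.04 Å too short, which counts as a hit. The other new bond comes out with a C1-C6 distance of 2.36 Å. On this distance, the forecast of 2.50 Å for C1-C6 came out 0.14 Å too long, which counts as a hit. Side by side, C1-C6 at the transition state, 2.36 Å, is longer than C4-C5, 2.19 Å. The finished ring system, for scale, has a C4-C5 distance of 1.54 Å at the product end of the path and a C1-C6 distance of 1.56 Å.

Next comes a second measure, and by bond order is meant the Wiberg bond order in the IAO basis, by charge the IAO charge, at B3LYP-D3(BJ)/def2-SVP. The saddle point has a bond order of 0.39 for C4-C5 at the transition state and a bond order of 0.29 for C1-C6. Along the diene the same structure shows a bond order of 1.36 for C8-C3, a bond order of 1.51 for C4-C8 and a bond order of 1.52 for C3-C1. The alkene partner stands at a bond order of 1.50 for C5-C6. C4-C5 has covered 39% of the way to its product bond order, and C1-C6 has covered 30% of the way to its product bond order. The two forming bonds have made 35% of their change in bond order on average. The calculation also assigns a synchronicity of 0.88 at the transition state. Concerning the look of the saddle point, the blind forecast that the transition state would be central does not hold: this is an early transition state.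

That leaves the energy of the step, and here unless something else is named, an energy here is an electronic energy at ωB97M-V/def2-TZVP on geometries from B3LYP-D3(BJ)/def2-SVP in the gas phase, and a barrier is counted from the minimum at the reactant end of the path. From one end of the path to the other, the calculation arrives at a -37.9 kcal/mol reaction energy in electronic energy between the minima at the two ends of the path at ωB97M-V/def2-TZVP//B3LYP-D3(BJ)/def2-SVP in the gas phase. Two continuum media offer a first look at the climb. Going from the gas phase to a conductor-like polarizable continuum model of acetonitrile at B3LYP-D3(BJ)/def2-SVP, in electronic energy, moves the barrier, counted from the reactant at its lowest located minimum, by 0.3 kcal/mol, which counts as about the same. Going from the gas phase to a conductor-like polarizable continuum model of toluene at B3LYP-D3(BJ)/def2-SVP, in electronic energy, moves the barrier, counted from the reactant at its lowest located minimum, by 0.2 kcal/mol, which counts as about the same. The last question is the height of the climb across the functionals. The barrier in electronic energy above the minimum at the reactant end of the path in the gas phase, always with the saddle point and the minima on both sides as optimised at B3LYP-D3(BJ)/def2-SVP, comes to 18.4 kcal/mol at B3LYP-D3(BJ)/def2-SVP, 21.7 kcal/mol at M06-2X/6-311+G(d,p), 22.7 kcal/mol at M06-2X/def2-TZVP, 18.0 kcal/mol at PBE0-D3(BJ)/def2-TZVP and 23.4 kcal/mol at ωB97M-V/def2-TZVP. The blind forecast of 28.0 kcal/mol for the barrier in electronic energy above the minimum at the reactant end of the path at ωB97M-V/def2-TZVP//B3LYP-D3(BJ)/def2-SVP in the gas phase came out 4.6 kcal/mol too high.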